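Which bonds change in `C[CH:6]=[C:8]=O.C1CO[CH:7]=[CH:3]C1>>C[C@@H:6]1[C:8](=O)[C@H:3]2CCCO[C@@H:7]12`, and what stands at each reacting atom? As drawn, from left to right, this step is a [2+2] cycloaddition of a ketene with an alkene to a cyclobutanone. The two bonds to make are C6-C7 and C8-C3, and C6-C8 and C3-C7, each double in its reactant, drop to a single bond. The ketene is methylketene: C6 carries a methyl group and one hydrogen, and its neighbour C8 carries a doubly bonded oxygen and no hydrogen. The alkene is a cyclic enol ether, a six-membered ring of five carbons and one oxygen, with its C3-C7 double bond inside the ring. C7 is bonded to the ring oxygen and one hydrogen, and C3 to a ring methylene group and one hydrogen. The new C6-C7 bond joins the methyl-bearing carbon of the ketene to the oxygen-bearing carbon of the ring, and the new C8-C3 bond joins the carbonyl carbon to the ring carbon on the methylene side. The product has a four-membered ring of C6, C8, C3 and C7, which shares C3-C7 with the six-membered ring. In it, C3, C6 and C7 are drawn with defined configuration, each bearing one hydrogen. Every structure stays as optimised in the gas phase; a solvent model changes the energy alone; the zero of every barrier is the separated molecules; the level is B3LYP-D3(BJ)/def2-SVP throughout, and the kind of energy is electronic. For this step the calculation gives a barrier of 15.5 kcal/mol in the gas phase and of 9.5 kcal/mol in a conductor-like polarizable continuum model of acetonitrile, and the shift is -6.0 kcal/mol. In the class as counted, 72 steps, the barrier shifts by a median of -3.5 kcal/mol, in eight of ten steps by -5.8 kcal/mol to -1.8 kcal/mol; this step, itself counted, lies below that span. Should a further step of the class come up, the estimate of the barrier in the conductor-like model of acetonitrile is the value in the gas phase less 3.5 kcal/mol; the margin that goes with the estimate is 2.3 kcal/mol, the farthest that the span runs from its median; the margin speaks of the shift alone and leaves open whether the continuum model is right; the margin of this class is larger than half of its median shift (2.3 kcal/mol against 3.5 kcal/mol): in eight of ten counted steps the barrier shifts the same way, by -5.8 kcal/mol at one end and -1.8 kcal/mol at the other. Worked through for this step, 15.5 kcal/mol less 3.5 kcal/mol equals 12.0 kcal/mol, beside 9.5 kcal/mol computed in the conductor-like model of acetonitrile; the gap, 2.5 kcal/mol, lies outside the margin; had nothing been taken off, 6.0 kcal/mol would lie between the two.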